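`[CH:5]#[N+:9][S-:2].C[C:4](C)=[CH:6]c1cccnc1`

The alkene carbon C4 carries two methyl groups, and its double-bond partner C6 carries one hydrogen and a pyridine ring, attached through a ring carbon meta to the ring nitrogen. In the other reactant, a nitrile sulfide, C5 carries one hydrogen and is triple-bonded to N9, and N9 is singly bonded to the terminal sulfur S2. As drawn, N9 bears a formal positive charge and S2 a formal negative charge. The alkene thus offers two carbons, C4 and C6, and the open chain offers two ends, C5 and S2. The reaction as drawn is `[CH:5]#[N+:9][S-:2].C[C:4](C)=[CH:6]c1cccnc1>>C[C:4]1(C)[CH:5]=[N:9][S:2][C@@H:6]1c1cccnc1`.

Reading across the arrow, C5 is joined to C4, the carbon with the two methyl groups, and S2 is joined to C6, the carbon with the pyridine ring. C5-C4 forms and S2-C6 forms, so the open chain and the alkene close into a ring. The product is a five-membered ring of three carbons, one nitrogen and one sulfur. Inside it, C4-C6 drops to a single bond and C5-N9 drops to a double bond. Both formal charges are absent from the product, where S2 carries two single bonds, one to N9 and one to C6. The pyridine ring and the two methyl groups keep all their bonds as drawn, and they stand on C6 and C4 in the product exactly where they stood in the alkene. Every atom of both reactants is found in the product. C4 now carries four carbons: its two methyl groups, C5 and C6. C6 is a stereocentre, holding hydrogen, S2, C4 and the pyridine ring, and the product is drawn as one configuration. How high is the barrier on the way to this ring?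

Each number in a solvent rests on single points at the gas-phase geometries, in electronic energy at B3LYP-D3(BJ)/def2-SVP, and is set against the gas phase; the barrier is counted from the complex of the two partners; up to 0.5 kcal/mol counts as about the same. For the joining of these two reactants, the calculation finds a barrier of 14.2 kcal/mol in the gas phase. In acetonitrile the conductor-like model lowers the barrier by 0.6 kcal/mol and SMD lowers it by 0.5 kcal/mol: the second counts as about the same as in the gas phase. In toluene the conductor-like model lowers the barrier by 0.2 kcal/mol and SMD raises it by 0.3 kcal/mol: both count as about the same as in the gas phase. Acetonitrile and toluene leave the barrier about where the other does, 0.4 kcal/mol apart, both in the conductor-like model. By charge is meant the IAO charge. The labelled atoms are C5, N9 and S2 of the open chain and C4 and C6 of the alkene: C5-C4 and S2-C6 form, C4-C6 drops to a single bond, and C5-N9 drops to a double bond. At the transition state the labelled atoms bear about as much charge, signs aside, as at the reactant end of the path. Of every 100 steps computed alike whose labelled atoms bear about as much charge, signs aside, at the transition state, acetonitrile in the conductor-like model lowers the barrier in 48, leaves it about the same in 35 and raises it in 17: this step is one of the 48 with the lower barrier; in SMD acetonitrile leaves this step's barrier about the same.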